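On seeing `C1(=O)[C@H](Cc2ccc(cc2)O/[CH:1]=[C:7](\[O:6][CH2:5][CH:9]=[CH2:4])c2nc(-c3ccccc3)oc2C)SC(N1)=O>>c1(ccc(cc1)C[C@@H]1SC(=O)NC1=O)O[C@H:1]([CH2:4][CH:9]=[CH2:5])[C:7](=[O:6])c1c(C)oc(-c2ccccc2)n1`, the first thought would go to the ketone carbonyl on C7 and the strong driving force that forming it should supply. The step is a Claisen shift of an allyl enol ether. In the reactant, O6 links C7 to C5, C5 is joined to C9, and C9 is double-bonded to the terminal carbon C4. C7 carries the oxazole ring and is double-bonded to C1, which bears the aryloxy group. Between the two sides, C4-C1 forms and C5-O6 breaks. O6-C7 rises to a double bond, C7-C1 turns into a single bond, C9-C5 becomes a double bond and C4-C9 becomes single.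

The forecaster reasoned from the barrier of the unsubstituted parent system. The oxazole ring on C7 was thought to conjugate with the developing carbonyl. That ring should also stabilise a polarised transition state with an enolate-like oxygen fragment and a cationic allyl fragment, and this should lower the barrier. The aryloxy group was mistakenly thought to make C1 more nucleophilic (such a π donor does that for the far carbon, C7), but it should also cost enol ether conjugation, so the forecaster expected a small net effect, perhaps a slight decrease. The thiazolidinedione was expected to be remote and to matter only through weak contacts. Stabilising contacts in the reactant might be lost at the compact transition state, which should partly offset the gain. The forecaster concluded that the barrier should stand under the parent's. For the geometry, the forecaster reasoned that bond breaking should run ahead of bond making. C5-O6 was thought to stretch a little beyond its parent value because the substituents should favour dissociative character. The forming C4-C1 bond was expected to remain long, reflecting the oxygen substituent on C1.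

The neural network potential OrbMol v2 produced both geometries and energies. Gas-phase electronic energy is meant, counted from the minimum on the reactant side. This step has a reaction energy of -26.5 kcal/mol, from start to end of the path. The climb comes out as a 25.1 kcal/mol barrier; the blind forecast of 26.0 kcal/mol for the barrier proved 0.9 kcal/mol too high. GFN2-xTB yielded the bond orders, of Wiberg's kind. Around C7, the saddle point has a C7-C1 bond order of 1.39 in the transition state and an O6-C7 bond order of 1.35. The allyl carbons carry a C9-C5 bond order of 1.38 and a C4-C9 bond order of 1.54. The two bonds drawn as forming and breaking have a C4-C1 bond order of 0.30 and a C5-O6 bond order of 0.44. Now the lengths: the reactant shows C5-O6 of length 1.44 Å in the path's first minimum, and the saddle point shows a C5-O6 length of 1.90 Å at the saddle. The guess of 2.00 Å for C5-O6 turned out 0.10 Å too long. On the carbon-carbon side, the product shows C4-C1 at 1.53 Å at the product end, and the saddle point shows C4-C1 at 2.23 Å at the transition state. The forecast of 2.32 Å for C4-C1 ended up 0.09 Å too long. The path began from one starting conformer. The potential was built to copy ωB97M-V with def2-TZVPD. To match DFT on similar steps, the energy of the saddle point was lowered by three tenths of a kcal/mol.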